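`N/[C:3]([NH:8]O)=[NH+:5]/[N-:2]O`

The bonds that change in this step run around a ring of five atoms at the saddle point: N8, H8, N2, N5 and C3. In the reactant `N/[C:3]([NH:8]O)=[NH+:5]/[N-:2]O` the hydrogen H8 sits on N8, a nitrogen that also carries a hydroxyl group and is joined to C3. C3 is drawn with a double bond to N5, which bears a formal positive charge, and N5 is bonded to N2, which bears the formal negative charge and a hydroxyl group of its own. In the product `N/[C:3](=[N:8]\O)[NH:5][NH:2]O` both formal charges are gone. The hydrogen has moved across: N2-H8 forms and N8-H8 breaks. Along the carbon-nitrogen frame, C3-N8 rises to a double bond and N5-C3 drops to a single bond. The whole change is a transfer of one hydrogen between two nitrogen atoms of the same molecule, with the double bond at the central carbon shifting from one nitrogen neighbour to the other.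

The saddle point and the minima on both sides of it were optimised at B3LYP-D3(BJ)/def2-SVP; every other level enters as a single point on those geometries. Two questions are then open. How high is the barrier for this hydrogen transfer? And by how much does the number move when the level is changed while the geometries stay as they are?

As for conventions, energies are given in electronic energy at B3LYP-D3(BJ)/def2-SVP in the gas phase, unless something else is named, and a barrier is counted from the minimum at the reactant end of the path. The calculation gives a barrier of 1.5 kcal/mol in electronic energy above the minimum at the reactant end of the path at B3LYP-D3(BJ)/def2-SVP in the gas phase. With the same functional and basis set but the dispersion term left off, it gives a barrier of 1.6 kcal/mol in electronic energy above the minimum at the reactant end of the path at B3LYP/def2-SVP//B3LYP-D3(BJ)/def2-SVP in the gas phase. Turning to the next functional, the calculation gives a barrier of 1.5 kcal/mol in electronic energy above the minimum at the reactant end of the path at M06-2X/def2-TZVP//B3LYP-D3(BJ)/def2-SVP in the gas phase. The remaining functional yields a barrier of 1.2 kcal/mol in electronic energy above the minimum at the reactant end of the path at ωB97M-V/def2-TZVP//B3LYP-D3(BJ)/def2-SVP in the gas phase.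

The reaction energies are taken in the same order of levels. For the geometry's own level the calculation gives a reaction energy of -31.0 kcal/mol in electronic energy between the minima at the two ends of the path at B3LYP-D3(BJ)/def2-SVP in the gas phase. Next comes a reaction energy of -31.0 kcal/mol in electronic energy between the minima at the two ends of the path at B3LYP/def2-SVP//B3LYP-D3(BJ)/def2-SVP in the gas phase. The calculation then gives a reaction energy of -35.8 kcal/mol in electronic energy between the minima at the two ends of the path at M06-2X/def2-TZVP//B3LYP-D3(BJ)/def2-SVP in the gas phase, and finally a reaction energy of -35.7 kcal/mol in electronic energy between the minima at the two ends of the path at ωB97M-V/def2-TZVP//B3LYP-D3(BJ)/def2-SVP in the gas phase.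

What remains is the shift of the barrier against the level of the geometries, for this one saddle point. According to the calculation, going from B3LYP-D3(BJ)/def2-SVP to B3LYP/def2-SVP//B3LYP-D3(BJ)/def2-SVP, in electronic energy in the gas phase, moves the barrier, counted from the minimum at the reactant end of the path, by 0.1 kcal/mol, which counts as about the same. Likewise, going from B3LYP-D3(BJ)/def2-SVP to M06-2X/def2-TZVP//B3LYP-D3(BJ)/def2-SVP, in electronic energy in the gas phase, moves the barrier, counted from the minimum at the reactant end of the path, by 0.0 kcal/mol, which counts as about the same. For the third of these levels, going from B3LYP-D3(BJ)/def2-SVP to ωB97M-V/def2-TZVP//B3LYP-D3(BJ)/def2-SVP, in electronic energy in the gas phase, moves the barrier, counted from the minimum at the reactant end of the path, by 0.3 kcal/mol, which counts as about the same.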